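`CC(=O)[CH:1]=[N+:3]=[N-:7].Fc1ccc(C[C:2]#[CH:4])cc1`

Groups on the reacting atoms, as drawn: C1 carries an acetyl group and one hydrogen, and it is the carbon end of the diazo unit, with N3 bonded to it and N7 at the far end of the chain. N3 has the formal plus charge and N7 the formal minus. C2 is the inner carbon of the alkyne and carries a methylene that leads to the fluorophenyl ring. C4 is the outer alkyne carbon and carries only its hydrogen. Written out, `CC(=O)[CH:1]=[N+:3]=[N-:7].Fc1ccc(C[C:2]#[CH:4])cc1>>CC(=O)[C@H:1]1[N:3]=[N:7][CH:4]=[C:2]1Cc1ccc(F)cc1`.

As drawn, from left to right, this step is a 1,3-dipolar cycloaddition of a diazo compound to an alkyne.

Now the right-hand side. Two bonds form, C1-C2 and N7-C4, and the ring they close has five members, running C1, N3, N7, C4, C2 and back to C1. The carbon with the acetyl group meets the carbon with the methylene, and the terminal C4 meets N7. C1-N3 drops to a single bond. C2-C4, a triple bond on the left, is a double bond on the right. The formal charges on N3 and N7 are gone. C1 keeps its hydrogen and its acetyl group, now with four different neighbours, and C4 keeps its hydrogen.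

Two conventions for these notes: the setting, unless another is named: electronic energy, B3LYP-D3(BJ)/def2-SVP, the gas phase, with a barrier measured from the complex of the two partners. Also, by bond order is meant the Wiberg bond order in the IAO basis, by charge the IAO charge.

Now the pairs to watch, C1 with C2 and N7 with C4: once 3% of the stretch of the path in which the bonds change lies behind, the electronic energy at B3LYP-D3(BJ)/def2-SVP in the gas phase has come to 12.2 kcal/mol above the complex of the two partners; C1-C2 measures 2.62 Å (bond order 0.06), N7-C4 measures 2.49 Å (0.07).

Where along the stretch does the transition state for closing C1-C2 and N7-C4 lie? The transition state lies at 34% of the stretch of the path in which the bonds change.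

How high is that transition state? The climb comes out as a 21.6 kcal/mol barrier at B3LYP-D3(BJ)/def2-SVP in the gas phase, in electronic energy, above the complex of the two partners. Beside it stands a 24.5 kcal/mol barrier at ωB97M-V/def2-TZVP//B3LYP-D3(BJ)/def2-SVP in the gas phase, in electronic energy, above the complex of the two partners.

How far have C1-C2 and N7-C4 come in bond order there? The two forming bonds have made 29% of their change in bond order at the transition state, on average: by that measure (under 40% early, over 60% late) it is early; where it lies on the way, in per cent of the stretch, is another measure.

Shape at the transition state: the reacting atoms form a ring of five atoms, and the carbonyl group on C1 is s-trans, with its oxygen on the side of its bond to C1 away from the double bond C1-N3.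

The path has a single stage.

Back to C1 with C2 and N7 with C4: once 99% of the stretch of the path in which the bonds change lies behind, the electronic energy at B3LYP-D3(BJ)/def2-SVP in the gas phase has come to 34.1 kcal/mol below the complex of the two partners; C1-C2 measures 1.55 Å (bond order 0.97), N7-C4 measures 1.52 Å (1.05).

One caution: the point at 99% of that stretch is not the path's end: its energy stands 5.9 kcal/mol above the minimum at the product end of the path. The calculation gives a reaction energy of -40.0 kcal/mol at B3LYP-D3(BJ)/def2-SVP in the gas phase, in electronic energy, between the minima at the two ends of the path.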